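In the reaction `CC(C)C[C:6]1=[C:5](Cl)[CH2:3][O:7][C:1](=O)[CH2:4]1>>CC(C)C[C:6]([C:5](Cl)=[CH2:3])=[CH2:4].O=[C:1]=[O:7]`, a chlorine atom sits on C5 and an isobutyl group on C6, the two carbons of the ring double bond, while a methylene group, C3, is bonded to C5 and another, C4, to C6. The step drawn here, read from left to right, is a retro-hetero-Diels-Alder loss of carbon dioxide from a 3,6-dihydro-2-pyranone to a diene. The reactant is a six-membered cyclic ester with the ring sequence C1, O7, C3, C5, C6, C4; C1 is the carbonyl carbon, and O7 is the ring oxygen joining C1 to C3. Two ring bonds break: C4-C1, between a methylene carbon and the carbonyl carbon, and C3-O7, between the other methylene carbon and the ring oxygen. C1 leaves with both of its oxygens as carbon dioxide, in which O7-C1 rises to a double bond. In the four-carbon chain of the diene, C5-C3 rises to a double bond and C4-C6 rises to a double bond, while C6-C5 drops to a single bond. C3 and C4 become the methylene ends of the diene, and C5 and C6 its inner carbons. Every barrier is taken from the reactant at its lowest located minimum; a solvent model enters by single points alone, on the geometries optimised in the gas phase; every barrier here is an electronic energy at B3LYP-D3(BJ)/def2-SVP. The barrier of this step is 38.5 kcal/mol in a conductor-like polarizable continuum model of acetonitrile, 39.1 kcal/mol in the SMD (solvation model based on density) continuum model of acetonitrile: a change of +0.6 kcal/mol. Taking the 493 counted steps of the class together, the same change of model shifts the barrier by +0.7 kcal/mol in the median, and by +0.3 kcal/mol to +1.1 kcal/mol in eight of ten; this step, itself counted, lies within that span. Should a further step of the class come up, the class's rule gives that step's barrier in the SMD model of acetonitrile as the one in the conductor-like model of acetonitrile plus 0.7 kcal/mol, plus or minus 0.4 kcal/mol, the farthest that the span runs from its median; the margin takes up the spread of the shift: how near a continuum model comes to a real solvent is another matter; more than half of the median shift is margin here (0.4 kcal/mol of 0.7 kcal/mol): the direction carries to a further step, the size much less so. Worked through for this step, 38.5 kcal/mol plus 0.7 kcal/mol equals 39.2 kcal/mol, beside 39.1 kcal/mol computed in the SMD model of acetonitrile; the gap, 0.1 kcal/mol, lies inside the margin; had nothing been added, 0.6 kcal/mol would lie between the two.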